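In `CO[C@@H:8]([O:9][CH:6]=[CH2:1])[CH:5]=[CH2:2]` the carbon C8 carries three things besides its hydrogen: a methoxy group, the vinyl group that begins at C5 and ends at the methylene C2, and the oxygen O9. On the other side of O9 stands a second vinyl group, C6 with its terminal methylene C1. The two methylene ends, C1 and C2, are the open ends of a chain of six atoms that runs through C6, O9, C8 and C5.

What has to happen to reach `CO/[CH:8]=[CH:5]/[CH2:2][CH2:1][CH:6]=[O:9]`? C1-C2 forms, and O9-C8 breaks. C6-O9 rises to a double bond and gives the aldehyde, while C8-C5 rises to a double bond that keeps the methoxy group on C8. C1-C6 drops to a single bond, and C5-C2 drops to a single bond. The methoxy group itself takes no part in the bond changes; it only stays on one of the reacting atoms.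

What shape does the saddle point take? There the reacting atoms form a ring of six atoms, in a chair.

How high does this saddle point lie? A convention comes before any number: barriers are counted from the reactant at its lowest located minimum; unless something else is named they are given in electronic energy, in the gas phase, at B3LYP-D3(BJ)/def2-SVP. The geometry's own level yields a barrier of 24.0 kcal/mol in electronic energy above the reactant at its lowest located minimum at B3LYP-D3(BJ)/def2-SVP in the gas phase. For the step from one side to the other it yields a -16.9 kcal/mol reaction energy in electronic energy between the separate, relaxed molecules of the two sides at B3LYP-D3(BJ)/def2-SVP in the gas phase.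

What does another basis set under the same functional name give, as a single point on these optimised structures? The answer is a barrier of 21.6 kcal/mol in electronic energy above the reactant at its lowest located minimum at B3LYP-D3(BJ)/def2-TZVP//B3LYP-D3(BJ)/def2-SVP in the gas phase. As for the shift, set against B3LYP-D3(BJ)/def2-SVP, B3LYP-D3(BJ)/def2-TZVP//B3LYP-D3(BJ)/def2-SVP lowers the barrier, counted from the reactant at its lowest located minimum, by 2.5 kcal/mol, both in electronic energy in the gas phase. The two sides are then separated by a -16.9 kcal/mol reaction energy in electronic energy between the separate, relaxed molecules of the two sides at B3LYP-D3(BJ)/def2-TZVP//B3LYP-D3(BJ)/def2-SVP in the gas phase.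

Which number belongs to the next level in the series? Here the calculation finds a barrier of 31.1 kcal/mol in electronic energy above the reactant at its lowest located minimum at M06-2X/def2-TZVP//B3LYP-D3(BJ)/def2-SVP in the gas phase. Held beside the starting value, set against B3LYP-D3(BJ)/def2-SVP, M06-2X/def2-TZVP//B3LYP-D3(BJ)/def2-SVP raises the barrier, counted from the reactant at its lowest located minimum, by 7.0 kcal/mol, both in electronic energy in the gas phase. Along with it comes a -14.2 kcal/mol reaction energy in electronic energy between the separate, relaxed molecules of the two sides at M06-2X/def2-TZVP//B3LYP-D3(BJ)/def2-SVP in the gas phase.

And the remaining level? Its single points give a barrier of 31.3 kcal/mol in electronic energy above the reactant at its lowest located minimum at ωB97X-D/def2-SVP//B3LYP-D3(BJ)/def2-SVP in the gas phase. The product side is reached with a -18.4 kcal/mol reaction energy in electronic energy between the separate, relaxed molecules of the two sides at ωB97X-D/def2-SVP//B3LYP-D3(BJ)/def2-SVP in the gas phase. For the barrier, set against B3LYP-D3(BJ)/def2-SVP, ωB97X-D/def2-SVP//B3LYP-D3(BJ)/def2-SVP raises the barrier, counted from the reactant at its lowest located minimum, by 7.2 kcal/mol, both in electronic energy in the gas phase.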